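`C[C:9]([N+](=O)[O-])=[CH2:4].Fc1cc(F)cc([C:6](=[O:1])[O:7][OH:10])c1>>C[C@:9]1([N+](=O)[O-])[CH2:4][O:10]1.Fc1cc(F)cc([C:6]([OH:1])=[O:7])c1`

`C[C:9](C(F)F)=[CH2:4].Fc1cc(F)cc([C:6](=[O:1])[O:7][OH:10])c1>>C[C@:9]1(C(F)F)[CH2:4][O:10]1.Fc1cc(F)cc([C:6]([OH:1])=[O:7])c1`

Each of the two reactions drawn here, read from left to right, is an epoxidation of an alkene by a peracid (the Prilezhaev reaction).

Swap one group and you go from one drawing to the other: C9 carries a nitro group in the nitro member and a difluoromethyl group in the difluoromethyl member. Everything else on the page is shared. In each member the alkene has a bare methylene end, C4, double-bonded to C9, and C9 also bears a methyl group. The oxidant in both is 3,5-difluoroperoxybenzoic acid. Its carbonyl carbon C6 carries O1 as the carbonyl oxygen and O7 as the link to the peroxide oxygen O10, and O10 holds the acidic hydrogen H10.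

The bond changes read the same way in both members. O10 passes to the alkene: C4-O10 and C9-O10 form, and O10-O7 breaks. H10 leaves O10, so O10-H10 breaks and H10-O1 forms. C4-C9 drops to a single bond. On the acid side, C6-O1 drops to a single bond and O7-C6 rises to a double bond.

The changed group therefore sits directly on a reacting atom: C9 gains a bond to O10 while keeping this group.

The alkene ends up as an epoxide, a three-membered ring of two carbons and one oxygen, which carries the methyl group and the changed group on one ring carbon. The peracid ends up as 3,5-difluorobenzoic acid in both members.

Which barrier is the lower is said only for gaps over 1.0 kcal/mol; the two barriers have the same kind of zero: the separated molecules; both media use one set of geometries, optimised in the gas phase; the numbers compared are electronic energies at B3LYP-D3(BJ)/def2-SVP.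

In the gas phase one finds a barrier of 15.6 kcal/mol for the nitro member and of 12.3 kcal/mol for the difluoromethyl member; the difluoromethyl member's is the lower by 3.3 kcal/mol.

The barriers in a conductor-like polarizable continuum model of acetonitrile are 14.6 kcal/mol for the nitro member and 10.7 kcal/mol for the difluoromethyl member; between the two lies a gap of 3.9 kcal/mol, the difluoromethyl member being the lower.

The nitro member's barrier moves by -1.0 kcal/mol from the gas phase to the conductor-like model of acetonitrile, the difluoromethyl member's by -1.6 kcal/mol; taken as the difluoromethyl member's barrier less the nitro member's, the gap is -3.3 kcal/mol in the gas phase and -3.9 kcal/mol in the conductor-like model of acetonitrile, a move of 0.6 kcal/mol.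

For the 539 pairs counted in this class, which 397 reactions make up, 1.7 kcal/mol is the median size of a barrier's move and 0.5 kcal/mol that of a gap's; eight of ten gaps move by 1.3 kcal/mol or less; among the 380 pairs with a called gap in the gas phase the order is the same in the conductor-like model of acetonitrile for 320, the other way round for 3 and too close to call for 57; this pair is one of those counted.

Where a further pair of the class comes in, what the gap is in the gas phase serves as the estimate in the conductor-like model of acetonitrile, and eight of ten stay within 1.3 kcal/mol of that; a single barrier is another matter: its median move, 1.7 kcal/mol, is at least twice the gap's, 0.5 kcal/mol; the 1.3 kcal/mol comes from the spread of the gaps' moves and says nothing of the error of the continuum model.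

The gap of this pair moves by 0.6 kcal/mol, which lies within the 1.3 kcal/mol that covers eight cases of ten; the order of the two holds, with the difluoromethyl member the lower in the gas phase as in the conductor-like model of acetonitrile.

How often such an estimate holds was counted on some computed cases of the class; for further cases it may hold less often.

B3LYP-D3(BJ)/def2-SVP puts the gas-phase barriers too low. On the same geometries ωB97M-V/def2-TZVP gives gas-phase barriers of 28.3 kcal/mol for the nitro member and 23.3 kcal/mol for the difluoromethyl member, though it may overshoot there.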